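In the azimine `CC(=O)[N-:2]/[N+:6](C)=[N:3]/C` three nitrogens form a chain that runs N2, N6, N3. N2 stands at one end of that chain. It carries an acetyl group, whose carbonyl carbon is bonded directly to it, and it bears the formal negative charge. N6 is the middle nitrogen, with a methyl group on it and the formal positive charge. N3 stands at the other end, carries a methyl group and is drawn with a double bond to N6. The alkyne `CC(C)[C:4]#[CH:8]` has its triple bond between C4 and C8. C4 carries an isopropyl group, whose central carbon holds two methyl groups and one hydrogen. C8 is the terminal carbon of the alkyne and carries one hydrogen. The change as drawn is `CC(=O)[N-:2]/[N+:6](C)=[N:3]/C.CC(C)[C:4]#[CH:8]>>CC(=O)[N:2]1[N:6](C)[N:3](C)[CH:8]=[C:4]1C(C)C`. As drawn, from left to right, this step is a 1,3-dipolar cycloaddition of an azimine to an alkyne.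

Two new bonds join these two molecules into one. The methyl-bearing end of the nitrogen chain meets the terminal alkyne carbon, so N3-C8 forms. The acetyl-bearing end meets the isopropyl-bearing alkyne carbon, so N2-C4 forms in the same step. N3-N6 drops to a single bond. C8-C4 goes from the triple bond of the alkyne to the double bond of the product `CC(=O)[N:2]1[C:4](C(C)C)=[CH:8][N:3](C)[N:6]1C`. The formal charges on N2 and N6 are gone in that product, which is drawn neutral. Walking around its ring, N2 has the acetyl group, N6 and N3 each have a methyl group, C8 has its hydrogen and C4 has the isopropyl group, and C4 is bonded back to N2. Each group stays on the atom that held it in the starting molecules. The acetyl-bearing nitrogen and the isopropyl-bearing carbon end up as direct neighbours, and so do the methyl-bearing N3 and the hydrogen-bearing C8. At the saddle point the reacting atoms N2, N6, N3, C8 and C4 form a ring of five atoms.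

Counted from the complex of the two partners, the energies are electronic, at B3LYP-D3(BJ)/def2-SVP in the gas phase; how far a bond has come is measured by the share made of its change in Wiberg bond order from end to end of the path. This step's barrier is 13.1 kcal/mol and its reaction energy -52.2 kcal/mol. The saddle point in numbers: N3-C8 2.09 Å (bond order 0.36) and N2-C4 2.30 Å (bond order 0.25). On the mean the two forming bonds have come 29% of their way at the saddle point; the 158 steps of its class computed alike show a median of 30%, eight of ten between 28% and 32%: this step lies at the lower edge of that span, within a point of its end. These steps split at their median reaction energy, -51.5 kcal/mol: the more downhill half has its saddle points at a median of 29%, the other half at 30%: within a point of each other: in this class the two halves do not part; this step is of the more downhill half. Three classes computed alike, in the order of their median reaction energies, each with that median and with the median of how far the bonds have come at its saddle points: this step's own class, 158 steps: -51.5 kcal/mol, 30%; 434 steps of the kind a 1,3-dipolar cycloaddition of an azide to an alkene: -21.0 kcal/mol, 35%; 509 steps of the kind a Cope rearrangement: -2.0 kcal/mol, 49%. Within 2 points of the median of this step's class: there lie eight of ten or more of its steps, and so much a next step of the class has to allow for.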